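Six atoms carry everything that happens here, and they can be traced as a chain in the starting material `C/[CH:2]=[CH:1]/[CH2:4][O:5]/[CH:9]=[CH:6]/CO`. Begin at C2, go through the double bond to C1, on to the methylene carbon C4, across the ether oxygen O5 to C9, and through the second double bond to C6. C2 bears a methyl group and C6 bears a hydroxymethyl group. The two ends of the chain, C2 and C6, are not bonded to each other in the reactant.

The product `C[C@@H:2]([CH:1]=[CH2:4])[C@H:6](CO)[CH:9]=[O:5]` tells what has to be done. C6-C2 forms, and this closes the chain into a ring of six reacting atoms at the transition state, which the calculation finds in a boat shape. O5-C4 breaks, and the ring is opened again on its other side. The four remaining bonds trade places. C9-O5 rises to a double bond and becomes the aldehyde. C4-C1 rises to a double bond and becomes the terminal vinyl group. C6-C9 drops to a single bond. C1-C2 drops to a single bond. C2 and C6 both end up as stereocentres, next to each other, one with the methyl group and one with the hydroxymethyl group.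

For somebody planning to use this rearrangement, three questions are open. Where along the path does the transition state lie? How high is it? And do the carbon-oxygen bond and the carbon-carbon bond change as a pair, or one and then the other?

Two conventions are needed for what comes. On the bonds, by bond order is meant the Wiberg bond order in the IAO basis, by charge the IAO charge. On the energies, the level is B3LYP-D3(BJ)/def2-SVP in the gas phase and the energies are given in electronic energy, unless something else is named; a barrier is counted from the minimum at the reactant end of the path.

Now walk from the reactant end toward the product end and stop at the top of the profile. The two things to look at there are the gap between C2 and C6 and the stretch in the ether linkage. In the computed path, at 41% of the stretch of the path in which the bonds change the electronic energy at B3LYP-D3(BJ)/def2-SVP in the gas phase is 28.6 kcal/mol above the minimum at the reactant end of the path, with C6-C2 at 2.48 Å (bond order 0.27), O5-C4 at 2.07 Å (0.32). That top is the path's own barrier, a barrier of 28.6 kcal/mol in electronic energy above the minimum at the reactant end of the path at B3LYP-D3(BJ)/def2-SVP in the gas phase. With the energy taken again on the same geometries, the climb comes out as a barrier of 36.9 kcal/mol in electronic energy above the minimum at the reactant end of the path at ωB97M-V/def2-TZVP//B3LYP-D3(BJ)/def2-SVP in the gas phase.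

Beyond the top, the thing to watch is whether anything still ties O5 to C4, and how close the two carbon ends have come. On the product side of the summit, at 76% of the stretch of the path in which the bonds change the electronic energy at B3LYP-D3(BJ)/def2-SVP in the gas phase is 17.4 kcal/mol above the minimum at the reactant end of the path, with C6-C2 at 2.03 Å (bond order 0.69), O5-C4 at 2.41 Å (0.06).

That leaves the question of sequence, which decides how one pictures the ring at its highest point. Followed over the whole stretch, along the path O5-C4 changes before C6-C2.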